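What do the atoms do in this reaction, and how high is its barrier?

Let us start from the groups that sit on the reacting atoms in the reaction as drawn, `[CH3:1][OH:4].c1ccc([C:6](C2CC2)=[O:8])cc1>>[CH2:1]=[O:4].c1ccc([C@H:6](C2CC2)[OH:8])cc1`. As drawn, from left to right, this step is an uncatalysed transfer of two hydrogens from an alcohol to a carbonyl group.

The alcohol is methanol, `[CH3:1][OH:4]`. Its carbon, C1, carries three hydrogens, one of them named H1, and a single bond to O4, and O4 carries H4. No ring and no carbon group stands on either atom. The carbonyl partner is `c1ccc([C:6](C2CC2)=[O:8])cc1`, a ketone. Its carbonyl carbon, C6, has a double bond to O8 and carries a phenyl group and a cyclopropyl group, each joined to C6 through one ring carbon. The phenyl group is a ring of six carbons, the cyclopropyl group a ring of three. O8 carries no hydrogen and has C6 as its one neighbour.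

Now take the two hydrogens one at a time. H1 starts on C1 and ends on C6: the H1-C1 bond breaks, and H1-C6 is a new bond. H4 starts on O4 and ends on O8: the O4-H4 bond breaks, and H4-O8 is a new bond. On the methanol side, C1-O4 rises to a double bond. On the ketone side, C6-O8 drops to a single bond.

One product is formaldehyde, `C=O`. The other is the alcohol `[OH:8][C@H:6](c1ccccc1)C1CC1`, in which C6 bears four different groups and is a stereocentre, drawn as one configuration.

Geometries from B3LYP-D3(BJ)/def2-SVP; on them electronic energies in the gas phase, barriers from the separated molecules. The barrier of this step: 32.9 kcal/mol at M06-2X/def2-TZVP; 34.0 kcal/mol at ωB97M-V/def2-TZVP; the move, +1.1 kcal/mol. Among the 92 steps of its class computed alike the median move is +1.3 kcal/mol; between +0.9 kcal/mol and +1.6 kcal/mol lie eight of ten: this step lies inside that span. A next step of this class computed alike: its barrier at M06-2X/def2-TZVP plus the class's median, give or take 0.4 kcal/mol, is what to expect at ωB97M-V/def2-TZVP: it held in eight of ten or more of these steps. For this step the sum is 34.2 kcal/mol and the barrier at ωB97M-V/def2-TZVP 34.0 kcal/mol: 0.2 kcal/mol apart, within the allowance; taken as it is, the barrier at M06-2X/def2-TZVP misses that at ωB97M-V/def2-TZVP by 1.1 kcal/mol; this step is itself among the 92 steps counted.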